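The reactant `C=[CH:2]C/[CH:4]=[CH:1]/C` carries two double bonds separated by one methylene group. C2 is the inner carbon of the terminal vinyl group; it bears H2 and is joined to that methylene group. On the other side of the methylene group stands C4, doubly bonded to C1, and C1 bears a methyl group. In the product `C=[C:2]1C[CH:4]1[CH2:1]C` the atoms C2, C4 and the methylene carbon make up a three-membered ring, the former vinyl end has become a methylene group outside the ring, and C1 belongs to an ethyl side chain. With labels the step is written `C=[CH:2]C/[CH:4]=[CH:1]/C>>C=[C:2]1C[CH:4]1[CH2:1]C`. Reading the two structures against each other, C4-C2 forms and closes the ring, C1-H2 forms, C2-H2 breaks, and C4-C1 drops to a single bond. The reacting atoms C1, C4, C2 and H2 form a ring of four atoms at the transition state.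

From the structures alone, the forecaster reasoned that a vinylic hydrogen is strongly bound and that the small ring with its outer double bond would be costly to build, so a very high barrier was expected. The forecaster judged that the product should lie well above the reactant, so the transition state should resemble the product and come late. The forecaster argued that the ring bond would have to be made before the hydrogen could pass over, since only a closed framework would bring H2 within reach of C1. The forecaster pictured ring closure and then hydrogen transfer as two distinguishable stages, which it thought would still pass through one saddle point.

Two conventions are needed to follow the path. For the electronic quantities, charges are IAO charges and bond orders are Wiberg bond orders in the IAO basis. For the heights, energies are given in electronic energy at B3LYP-D3(BJ)/def2-SVP in the gas phase, unless something else is named, and a barrier is counted from the minimum at the reactant end of the path.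

The place to look near the reactant end is the distance between the two carbons that close the ring, set against the position of H2: at 24% of the stretch of the path in which the bonds change the electronic energy at B3LYP-D3(BJ)/def2-SVP in the gas phase is 52.6 kcal/mol above the minimum at the reactant end of the path, with C1-H2 at 2.36 Å (bond order 0.01), C4-C2 at 1.79 Å (0.37), C2-H2 at 1.09 Å (0.93). The next thing to ask is where each bond passes the midpoint of its change. For the ring bond, C4-C2 reaches half of its change at 35% of the stretch of the path in which the bonds change. For the new bond to hydrogen, C1-H2 reaches half of its change at 74% of that stretch. On the sequence of these two: the blind forecast that C4-C2 would change before C1-H2 along the path holds: along the path C4-C2 changes before C1-H2. The same question put to the ring bond and the old bond to hydrogen finds that along the path C4-C2 changes before C2-H2.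

Where does the top of the path lie? In the calculation the transition state lies at 70% of the stretch of the path in which the bonds change. There C4-C2 is further along than C1-H2 at the transition state, and at the transition state, C2-H2 and C1-H2 are about equally far along. As to the character of the saddle point, the blind forecast that the transition state would be late does not hold: judged by how far the bond changes have come, the transition state is central. The forecast that the path would run in two stages does not hold: the path runs in one stage.

The climb to this point comes out as an 85.1 kcal/mol barrier in electronic energy above the minimum at the reactant end of the path at B3LYP-D3(BJ)/def2-SVP in the gas phase. A single-point energy on the same geometries yields an 89.2 kcal/mol barrier in electronic energy above the minimum at the reactant end of the path at ωB97M-V/def2-TZVP//B3LYP-D3(BJ)/def2-SVP in the gas phase. Concerning the height, the blind forecast of 72.0 kcal/mol for the barrier in electronic energy above the minimum at the reactant end of the path at B3LYP-D3(BJ)/def2-SVP in the gas phase lies 13.1 kcal/mol under the calculated value.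

What remains is the product end, where the hydrogen stands on C1 and the three-membered ring is in place: at 100% of the stretch of the path in which the bonds change the electronic energy at B3LYP-D3(BJ)/def2-SVP in the gas phase is 45.4 kcal/mol above the minimum at the reactant end of the path, with C1-H2 at 1.11 Å (bond order 0.90), C4-C2 at 1.51 Å (0.93), C2-H2 at 1.92 Å (0.04).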